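Look at the reactant, `C[C@@H:9]1[CH:5]=[C:4](c2cccnc2)[O:7]1`, and start with what sits on its ring. You have a four-membered ring of one oxygen and three carbons: O7, C4, C5 and C9. C4 carries a pyridine ring, attached through a ring carbon that stands one atom removed from the ring nitrogen. C5 carries a single hydrogen. C9 carries a methyl group and a hydrogen, and it is the one stereocentre in the drawing. O7 is bonded to C4 and to C9, so it bridges the two ends of the three-carbon stretch. And where is the double bond? It is C4-C5, inside the ring, so C4 bears O7, the pyridine ring and that double bond.

Now turn to the other end of the arrow: `C/[CH:9]=[CH:5]/[C:4](c1cccnc1)=[O:7]`. What do you see there? The ring is gone, and the molecule is an open chain. O7 has one neighbour left, C4, and stands as a carbonyl oxygen. The pyridine ring has stayed on C4, which makes C4 a ketone carbon. The methyl group has stayed on C9, and C9 has lost its stereocentre. C5 and C9 now share a double bond, drawn trans, with the methyl group and C4 on opposite sides.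

How many bonds break? One: O7-C9 breaks. Does any new bond form between atoms that were apart? None does, and each remaining change is a change of order. Reactant and product hold the same atoms, so one molecule rearranges with no partner, and the pyridine ring and the methyl group keep their bonds as drawn. All of this belongs to one step, with one saddle point between two minima. How high is that saddle point?

Each number in a solvent rests on single points at the gas-phase geometries, in electronic energy at B3LYP-D3(BJ)/def2-SVP, and is set against the gas phase; the barrier is counted from the minimum at the reactant end of the path; up to 0.5 kcal/mol counts as about the same. The calculation finds a barrier of 22.8 kcal/mol in the gas phase. For acetonitrile, the conductor-like model lowers the barrier by 1.6 kcal/mol; SMD lowers it by 1.2 kcal/mol. For toluene, the conductor-like model lowers the barrier by 0.9 kcal/mol; SMD lowers it by 0.6 kcal/mol. In the conductor-like model the barrier comes out 0.7 kcal/mol lower in acetonitrile than in toluene. Charges are IAO charges. The labelled atoms are O7, C4, C5 and C9: O7-C9 breaks, O7-C4 rises to a double bond, C5-C9 rises to a double bond, and C4-C5 drops to a single bond. Signs aside, the labelled atoms bear 0.16 e more charge at the transition state than at the reactant end of the path. Take 100 steps computed alike whose labelled atoms bear over 0.10 e more charge, signs aside, at the transition state: acetonitrile in the conductor-like model lowers the barrier in 64 of them, leaves it about the same in 20 and raises it in 16; this step is among the 64 with the lower barrier; in SMD acetonitrile lowers this step's barrier.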